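`C[C:8](C)=[CH:3][CH:9]=[O:7].C1CO[CH:1]=[CH:6]C1`

Notes on this step, for later use. Two bonds have to be made, C8-C6 and O7-C1, and the step as drawn is `C[C:8](C)=[CH:3][CH:9]=[O:7].C1CO[CH:1]=[CH:6]C1>>C[C:8]1(C)[CH:3]=[CH:9][O:7][C@H:1]2OCCC[C@@H:6]12`.

The step drawn here, read from left to right, is a hetero-Diels-Alder reaction of a heterodiene with an alkene.

Reading the left side: the heterodiene `C[C:8](C)=[CH:3][CH:9]=[O:7]` is an open chain. C8 carries two methyl groups and is double-bonded to C3, C3 is joined to C9, and C9 is the aldehyde carbon, double-bonded to O7. The four atoms C8, C3, C9 and O7 run in a row, with C8 and O7 at the two ends. The alkene `[CH:6]1=[CH:1]OCCC1` is a ring of six atoms with one oxygen in it. C1 is bonded to that ring oxygen and double-bonded to C6, and a chain of three methylene groups links the ring oxygen back to C6.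

On the right, `C[C:8]1(C)[CH:3]=[CH:9][O:7][C@H:1]2OCCC[C@H:6]21` has C8 bonded to C6 and O7 bonded to C1, so a new ring closes through C8, C3, C9, O7, C1 and C6. That new ring has six atoms and shares C6-C1 with the old ring. C1 now carries two oxygens, O7 and the ring oxygen, and C8 carries two methyl groups, C3 and C6. One new bond is carbon-carbon and the other is carbon-oxygen. In the drawing, C3-C9 rises to a double bond, and C8-C3, C9-O7 and C6-C1 each drop to a single bond. The shape of the transition state is endo.

What follows is electronic energy at B3LYP-D3(BJ)/def2-SVP in the gas phase, with each barrier counted from the complex of the two partners, wherever nothing else is named. By bond order is meant the Wiberg bond order in the IAO basis, by charge the IAO charge.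

The atoms to look at on the climb are C8, C6, O7 and C1. At 24% of the stretch of the path in which the bonds change, the electronic energy at B3LYP-D3(BJ)/def2-SVP in the gas phase is 24.1 kcal/mol above the complex of the two partners, with C8-C6 at 2.28 Å (bond order 0.22), O7-C1 at 2.41 Å (0.09).

Where does the transition state lie? 41% of the stretch of the path in which the bonds change lies before the transition state. Early or late is judged here by the bond orders: on average the two forming bonds have come 37% of their way at the transition state (early under 40%, late over 60%), which makes it early; the place on the way, in per cent of the stretch, is a second measure.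

How high does it stand? The calculation gives a 27.9 kcal/mol barrier above the complex of the two partners, in electronic energy at B3LYP-D3(BJ)/def2-SVP in the gas phase. Right beside it stands a 31.5 kcal/mol barrier above the complex of the two partners, in electronic energy at ωB97M-V/def2-TZVP//B3LYP-D3(BJ)/def2-SVP in the gas phase.

Which of C8-C6 and O7-C1 has come further at that point? At the transition state, C8-C6 is further along than O7-C1.

Do the two bonds change together or one after the other? Along the path O7-C1 lags behind C8-C6. C8-C6 reaches half of its change at 41% of the stretch of the path in which the bonds change, and O7-C1 reaches half of its change at 64% of that stretch. The path has a single stage.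

Then back to C8-C6 and O7-C1 once more, at the close of the stretch. At 99% of the stretch of the path in which the bonds change, the electronic energy at B3LYP-D3(BJ)/def2-SVP in the gas phase is 7.9 kcal/mol below the complex of the two partners, with C8-C6 at 1.58 Å (bond order 0.95), O7-C1 at 1.58 Å (0.81).

The point at 99% of that stretch is not the path's end: its energy stands 12.9 kcal/mol above the minimum at the product end of the path. The step carries a reaction energy that comes to -20.8 kcal/mol between the minima at the two ends of the path, in electronic energy at B3LYP-D3(BJ)/def2-SVP in the gas phase.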